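`FC(F)[C:9](=[CH2:8])[N-:4][N+:1]#[C:5]c1ccccc1>>FC(F)[C:9]1=[N:4][N:1]=[C:5](c2ccccc2)[CH2:8]1`

`c1ccc([C:5]#[N+:1][N-:4][C:9](c2ccco2)=[CH2:8])cc1>>c1ccc([C:5]2=[N:1][N:4]=[C:9](c3ccco3)[CH2:8]2)cc1`

The pair shown is made of two reactions of a single class: from left to right as drawn, a 1,5-electrocyclisation of an N-vinyl nitrile imine each time.

Same in both, the difluoromethyl member and the 2-furyl member: a phenyl ring on C5 and the chain of atoms C5, N1, N4, C9, C8, with C8 a terminal methylene carbon. Left-hand side, each time: one open-chain molecule, with C5 triple-bonded to N1, N1 singly bonded to N4, N4 singly bonded to C9, and C9 double-bonded to C8. N1 carries a formal positive charge and N4 a formal negative one. Right-hand side, each time: one neutral molecule built on a five-membered ring with two adjacent nitrogens. Going round it: C5, N1, N4, C9, C8, back to C5. New on the right: C5-C8, joining the two ends of the chain. No pair of atoms bonded on the left comes apart on the right. What's gone is multiple-bond character: C5-N1 goes from triple to double, and C9-C8 drops to a single bond. N4-C9 rises to a double bond. Both formal charges are gone too. The one group changed is the one on C9: a difluoromethyl group in the difluoromethyl member, a 2-furyl ring in the 2-furyl member. On both sides it sits directly on C9, an atom whose bonds change, and C9 is next to C8, one end of the new bond. On the right, C9 is a ring carbon.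

A reaction energy is, for both members, the difference between the reactant and the product, each at its lowest located minimum, left-hand side subtracted from right-hand side; neither the level nor the medium changes: each number is a reaction energy at B3LYP-D3(BJ)/def2-SVP in the gas phase; a difference of 1.0 kcal/mol or less is too close to call; above that, the lower reaction energy is the more negative or less positive one; reactants and products keep the structures optimised at B3LYP-D3(BJ)/def2-SVP, where their harmonic frequencies are computed as well; in the free energies the temperature is 298.15 K and each molecule is an ideal gas at 1 atm. Taken in electronic energy, the reaction energy is -38.7 kcal/mol in the difluoromethyl member's case and -41.3 kcal/mol in the 2-furyl member's: the 2-furyl member is lower in reaction energy by 2.6 kcal/mol. The difluoromethyl member's reaction energy in free energy amounts to -35.1 kcal/mol, the 2-furyl member's to -37.7 kcal/mol; the 2-furyl member's reaction energy is the lower of the two, by 2.6 kcal/mol. The difference, the 2-furyl member's reaction energy less the difluoromethyl member's, is what a formal exchange would cost or give: the 2-furyl member's reaction forwards together with the difluoromethyl member's backwards. On going from electronic energy to free energy the reaction energy of the difluoromethyl member shifts by +3.6 kcal/mol, the one of the 2-furyl member by +3.6 kcal/mol: the difference stays at -2.6 kcal/mol, the same to the tenth. For 86 pairs from 59 reactions of the class, this change of the kind of energy shifts a reaction energy by 3.6 kcal/mol and the difference within a pair by 0.3 kcal/mol, median sizes; in eight pairs out of ten the difference changes by at most 0.7 kcal/mol; a lower member can be named in electronic energy in 54 pairs: in free energy the same member is lower in 49, the other in none, and the call is too close in 5; this pair was itself counted. Looking ahead to the next pair of this class, the difference in electronic energy is kept as the estimate in free energy, with 0.7 kcal/mol either way covering eight cases out of ten; the ranking is kept in 49 of 54 ranked pairs; the 0.3 kcal/mol of a difference compares with 3.6 kcal/mol for a reaction energy on its own: at least double; the counts compare one setting with the other and give no verdict on the harmonic treatment. In this pair the difference is the same to the tenth at both settings, within the rule's 0.7 kcal/mol; the ranking is the same both times: the 2-furyl member lies lower in electronic energy and in free energy.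

How often such an estimate holds was counted on some computed cases of the class; for further cases it may hold less often.

On the same geometries the more reliable ωB97M-V/def2-TZVP gives electronic reaction energies of -50.5 kcal/mol for the difluoromethyl member and -51.4 kcal/mol for the 2-furyl member. By those values the two reaction energies are too close to rank. In free energy, by the same corrections as above, they become -46.9 kcal/mol for the difluoromethyl member and -47.8 kcal/mol for the 2-furyl member, so there the two reaction energies are too close to rank.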